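The reactant `C=[CH:5][O:9][N:4](C)C(=C)O` carries three groups on the nitrogen N4: a methyl group, an enol group made of a terminal alkene whose inner carbon bears a hydroxyl group, and the oxygen O9. O9 in turn holds the vinyl carbon C5, which is doubly bonded to a terminal methylene end. In the product `C=[CH:5][N+:4](C)([O-:9])C(=C)O` the same vinyl carbon sits on nitrogen, N4 has four substituents and a formal positive charge, and O9 is left with a formal negative charge and N4 as its only neighbour. The labelled equation is `C=C(O)[N:4](C)[O:9][CH:5]=C>>C=C(O)[N+:4](C)([O-:9])[CH:5]=C`. Two bonds change. N4-C5 forms. C5-O9 breaks. The nitrogen-oxygen bond is drawn single on both sides, so N4, O9 and C5 make up a ring of three atoms at the transition state.

From the structures alone, the forecaster reasoned that the nitrogen lone pair must attack the migrating carbon while the carbon-oxygen bond lets go. It reasoned that a shift of this type across a three-membered arrangement would be electronically disfavoured and costly. The forecaster thought that the product, charge-separated with nothing around it in the gas phase, would lie above the reactant, and that the enol and vinyl groups would ease the cost only slightly. A product of that kind should place the transition state late. The forecaster pictured the carbon-oxygen bond as largely broken before the carbon-nitrogen bond would be substantially made. The path was therefore expected to run in two stages, a loosening of the old bond with the vinyl fragment pivoting and then, as the forecaster pictured it, a collapse onto nitrogen.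

Two conventions come before the numbers. For the energies, the level is B3LYP-D3(BJ)/def2-SVP in the gas phase and the energies are given in electronic energy, unless something else is named; a barrier is counted from the minimum at the reactant end of the path. For the bonds, by bond order is meant the Wiberg bond order in the IAO basis, by charge the IAO charge.

The place to look on the way up is the triangle of N4, C5 and O9, where the vinyl carbon is held between its old partner and its new one. The calculation gives this situation: 49% into the stretch of the path in which the bonds change, the electronic energy at B3LYP-D3(BJ)/def2-SVP in the gas phase stands at 44.2 kcal/mol above the minimum at the reactant end of the path; N4-C5 is 1.72 Å long (bond order 0.34), C5-O9 is 1.52 Å long (0.81).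

What to look at next is the same pair of distances on the product side of the summit, and the energy that goes with them. There, 75% into that stretch the energy stands at 54.4 kcal/mol; N4-C5 is 1.56 Å long (bond order 0.73), C5-O9 is 1.73 Å long (0.43).

How high is the summit itself? The calculation gives a 54.9 kcal/mol barrier in electronic energy above the minimum at the reactant end of the path at B3LYP-D3(BJ)/def2-SVP in the gas phase. On the same geometries the second method yields a 53.0 kcal/mol barrier in electronic energy above the minimum at the reactant end of the path at ωB97M-V/def2-TZVP//B3LYP-D3(BJ)/def2-SVP in the gas phase. On the height: the blind forecast of 38.0 kcal/mol for the barrier in electronic energy above the minimum at the reactant end of the path at B3LYP-D3(BJ)/def2-SVP in the gas phase came out 16.9 kcal/mol too low.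

Where does the summit lie among the bond changes? According to the calculation, the transition state comes at 70% of the stretch of the path in which the bonds change. On the position: the blind forecast that the transition state would be late holds: judged by how far the bond changes have come, the transition state is late.

Do the two bonds change in separate episodes? On the shape of the path: the forecast that the path would run in two stages does not hold: along the path the bonds change in one stage.

The remaining question is which of the two bonds moves when. The calculation locates both midpoints: N4-C5 is half changed at 57% of the stretch of the path in which the bonds change, and C5-O9 is half changed at 67% of that stretch. On the sequence: the blind forecast that C5-O9 would change before N4-C5 along the path has the numbers leaning against it: they put N4-C5 ahead, though not by enough on every measure for a firm call.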